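`C1N[C@@H:5]([CH:1]=[O:2])[C@H:7]1[OH:4]`

Let us put the bonds on the board. O2-H4 forms, O4-H4 breaks and C7-C5 breaks. Those are the three bonds that the drawing makes or unmakes outright. Beside them, O4-C7 rises to a double bond, C5-C1 rises to a double bond, and C1-O2 drops to a single bond. Six bonds, then, and we write the whole step as `C1N[C@@H:5]([CH:1]=[O:2])[C@H:7]1[OH:4]>>C(N[CH:5]=[CH:1][OH:2])[CH:7]=[O:4]`.

We start from `C1N[C@@H:5]([CH:1]=[O:2])[C@H:7]1[OH:4]`. It is a ring of four atoms, one of them nitrogen. C5 carries the aldehyde group, whose carbon is C1 and whose oxygen is O2. Its ring neighbour C7 carries the hydroxyl group, O4 with H4. If H4 passes from O4 to O2 while the ring bond between C7 and C5 opens, we get the open chain `C(N[CH:5]=[CH:1][OH:2])[CH:7]=[O:4]`: an aldehyde at C7, an enol across C5 and C1, and the nitrogen still linking the two ends through the methylene group. Let us trace the reacting atoms on the board: O2, C1, C5, C7, O4, H4 and back to O2. At the saddle point these form a ring of six atoms.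

The saddle point and the minima on both sides of it were optimised at B3LYP-D3(BJ)/def2-SVP, and every other level we look at is a single point on those geometries. So the questions for today are plain. How high is the barrier at the level of the geometries? What do the other levels make of it? How does each of them move the number? What does the dispersion term contribute?

A word on conventions: what follows is electronic energy at B3LYP-D3(BJ)/def2-SVP in the gas phase wherever nothing else is named, with each barrier counted from the minimum at the reactant end of the path.

Now the barriers, one level after another. The calculation tells us that with the saddle point and the minima on both sides kept as optimised at B3LYP-D3(BJ)/def2-SVP, the barrier in electronic energy above the minimum at the reactant end of the path in the gas phase comes to 19.4 kcal/mol at B3LYP-D3(BJ)/def2-SVP, 20.2 kcal/mol at B3LYP/def2-SVP, 24.3 kcal/mol at M06-2X/def2-TZVP and 25.9 kcal/mol at ωB97M-V/def2-TZVP.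

The reaction energies get their own corner of the board. At the level of the geometries the calculation gives a reaction energy of -11.0 kcal/mol in electronic energy between the minima at the two ends of the path at B3LYP-D3(BJ)/def2-SVP in the gas phase. With the dispersion term left off it gives a reaction energy of -11.3 kcal/mol in electronic energy between the minima at the two ends of the path at B3LYP/def2-SVP//B3LYP-D3(BJ)/def2-SVP in the gas phase. Next we write a reaction energy of -7.5 kcal/mol in electronic energy between the minima at the two ends of the path at M06-2X/def2-TZVP//B3LYP-D3(BJ)/def2-SVP in the gas phase. The fourth entry is a reaction energy of -5.9 kcal/mol in electronic energy between the minima at the two ends of the path at ωB97M-V/def2-TZVP//B3LYP-D3(BJ)/def2-SVP in the gas phase.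

Then the shifts of the barrier, in the same order. For the dispersion term, at B3LYP-D3(BJ)/def2-SVP, in electronic energy, the D3(BJ) dispersion term moves the barrier, counted from the minimum at the reactant end of the path, by 0.8 kcal/mol, which counts as about the same. Going from B3LYP-D3(BJ)/def2-SVP to M06-2X/def2-TZVP//B3LYP-D3(BJ)/def2-SVP, in electronic energy in the gas phase, raises the barrier, counted from the minimum at the reactant end of the path, by 4.9 kcal/mol. Going from B3LYP-D3(BJ)/def2-SVP to ωB97M-V/def2-TZVP//B3LYP-D3(BJ)/def2-SVP, in electronic energy in the gas phase, raises the barrier, counted from the minimum at the reactant end of the path, by 6.5 kcal/mol.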